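`CC[C:2](=O)[O:4]/[C:9](C)=[N:5]/CC#N`

C2 carries an ethyl group and a carbonyl oxygen, and it is bonded to O4. O4 links C2 to C9, which bears a methyl group and a double bond to N5, and N5 carries the cyanomethyl group. The step is drawn as `CC[C:2](=O)[O:4]/[C:9](C)=[N:5]/CC#N>>CC[C:2](=O)[N:5](CC#N)[C:9](C)=[O:4]`. The step drawn here, read from left to right, is a Mumm rearrangement. In the drawing, N5-C2 forms and O4-C2 breaks, while C9-O4 rises to a double bond and C9-N5 drops to a single bond.

How high is the barrier between these two structures, and how far does that number differ from one level to another? What energy does each level give for the whole step? The saddle point and the minima on both sides were optimised at B3LYP-D3(BJ)/def2-SVP, and every other level is a single point on those geometries. Here the level is B3LYP-D3(BJ)/def2-SVP in the gas phase, energies are told in electronic energy and a barrier is measured from the reactant at its lowest located minimum, save where something else is named.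

Two levels come first, those whose names begin as the name of the geometry's own level does. The opening single point concerns a smaller basis set name: in electronic energy in the gas phase, the change from B3LYP-D3(BJ)/def2-SVP to B3LYP/6-31G(d)//B3LYP-D3(BJ)/def2-SVP raises the barrier, counted from the reactant at its lowest located minimum, by 1.8 kcal/mol (this shift includes the effect of dropping the dispersion correction). The next one concerns the triple-zeta name: in electronic energy in the gas phase, the change from B3LYP-D3(BJ)/def2-SVP to B3LYP-D3(BJ)/def2-TZVP//B3LYP-D3(BJ)/def2-SVP moves the barrier, counted from the reactant at its lowest located minimum, by 0.3 kcal/mol: the two values count as about the same.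

Three levels with the other functional name remain, taken one basis set after another. The first of them brings a diffuse basis set: in electronic energy in the gas phase, the change from B3LYP-D3(BJ)/def2-SVP to M06-2X/6-311+G(d,p)//B3LYP-D3(BJ)/def2-SVP raises the barrier, counted from the reactant at its lowest located minimum, by 4.7 kcal/mol. Then comes the double-zeta basis set: in electronic energy in the gas phase, the change from B3LYP-D3(BJ)/def2-SVP to M06-2X/6-31G(d)//B3LYP-D3(BJ)/def2-SVP raises the barrier, counted from the reactant at its lowest located minimum, by 5.6 kcal/mol. The series closes with the triple-zeta basis set: in electronic energy in the gas phase, the change from B3LYP-D3(BJ)/def2-SVP to M06-2X/def2-TZVP//B3LYP-D3(BJ)/def2-SVP raises the barrier, counted from the reactant at its lowest located minimum, by 5.2 kcal/mol.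

Now the barriers themselves, in the same order and opening with the geometry's own level. Here, level after level on the same structures (the saddle point and the minima on both sides, from B3LYP-D3(BJ)/def2-SVP), the barrier in electronic energy above the reactant at its lowest located minimum in the gas phase reads 16.2 kcal/mol at B3LYP-D3(BJ)/def2-SVP, 18.0 kcal/mol at B3LYP/6-31G(d), 15.9 kcal/mol at B3LYP-D3(BJ)/def2-TZVP, 20.9 kcal/mol at M06-2X/6-311+G(d,p), 21.8 kcal/mol at M06-2X/6-31G(d) and 21.4 kcal/mol at M06-2X/def2-TZVP.

The whole step, from the structure with the carbon-oxygen double bond at C2 and the imine-type nitrogen to the structure with N5 bonded to both carbonyl carbons, remains to be told. At the geometry's own level, the step comes with a reaction energy that comes to -20.1 kcal/mol in electronic energy between the reactant and the product, each at its lowest located minimum at B3LYP-D3(BJ)/def2-SVP in the gas phase. The first single point assigns it a reaction energy that comes to -15.9 kcal/mol in electronic energy between the reactant and the product, each at its lowest located minimum at B3LYP/6-31G(d)//B3LYP-D3(BJ)/def2-SVP in the gas phase. Next stands a reaction energy that comes to -16.8 kcal/mol in electronic energy between the reactant and the product, each at its lowest located minimum at B3LYP-D3(BJ)/def2-TZVP//B3LYP-D3(BJ)/def2-SVP in the gas phase. The other functional name opens with a reaction energy that comes to -16.8 kcal/mol in electronic energy between the reactant and the product, each at its lowest located minimum at M06-2X/6-311+G(d,p)//B3LYP-D3(BJ)/def2-SVP in the gas phase. After it stands a reaction energy that comes to -16.9 kcal/mol in electronic energy between the reactant and the product, each at its lowest located minimum at M06-2X/6-31G(d)//B3LYP-D3(BJ)/def2-SVP in the gas phase. The series ends with a reaction energy that comes to -15.8 kcal/mol in electronic energy between the reactant and the product, each at its lowest located minimum at M06-2X/def2-TZVP//B3LYP-D3(BJ)/def2-SVP in the gas phase.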